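The forecaster's first thought on seeing this pair was of a ring bearing a lactone and an ester, facing an ordinary alkene: `COC(=O)[c:6]1c(=O)o[cH:4][cH:1][cH:5]1.C[C:7](CO)=[CH2:8]>>COC(=O)[C@:6]12C(=O)O[C@H:4]([CH:1]=[CH:5]1)[CH2:8][C@:7]2(C)CO`. The step drawn here, read from left to right, is a Diels-Alder reaction of a 2-pyrone with an alkene. Partner A is `COC(=O)[c:6]1[cH:5][cH:1][cH:4]oc1=O`, which bears C1, C4, C5 and C6, and partner B is `[CH2:8]=[C:7](C)CO`, which bears C7 and C8.

Partner A is a six-membered ring that holds the lactone. C6 carries the ester group and stands beside the lactone carbonyl, while C4 stands beside the ring oxygen. Partner B carries a methyl group and a hydroxymethyl group on C7, and C8 is a bare methylene end. Two bonds form, C6-C7 and C4-C8. C5-C1 rises to a double bond. C6-C5 drops to a single bond, C1-C4 drops to a single bond and C7-C8 drops to a single bond.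

The forecaster reasoned that C8 would attack C4 first, because C4 would be the more open end of the ring and the ring oxygen should help bond formation there. The forecaster expected C6-C7 to stay long at the transition state, since it would join two carbons that each carry no hydrogen and the orbital match there should be weaker. The forecaster thought the ester and the lactone carbonyl would leave the partners only weakly matched. The forecaster argued that the climb would cost more for three further reasons: the ring should give up its special stabilisation, the alkene should bring no activation, and a quaternary centre would have to be built. The forecaster judged the transition state to be central, given the shortening it pictured for C4-C8.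

The first question for the calculation is where the two new bonds stand at the saddle point. The optimised structure has C6-C7 at 2.58 Å at the transition state. The forecast of 2.62 Å for C6-C7 came out 0.04 Å too long, which counts as a hit. The bond at the methylene end comes in at C4-C8 at 2.00 Å, and the forecast of 2.12 Å for C4-C8 came out 0.12 Å too long, which counts as a hit. At the close of the path the same two bonds stand at C6-C7 at 1.61 Å at the product end of the path and C4-C8 at 1.54 Å.

Next comes the height of the climb. Energies are given in free energy (low modes after Grimme, 1 atm) at ωB97M-V/def2-TZVP//B3LYP-D3(BJ)/def2-SVP in the gas phase, unless something else is named, and a barrier is counted from the complex of the two partners. The electronic account of bending the two molecules and bringing them into contact runs like this: the 25.2 kcal/mol of electronic energy to distort partner A, the 16.7 kcal/mol of electronic energy to distort partner B and the electronic interaction energy of -32.8 kcal/mol between them add up to the barrier of 9.1 kcal/mol in electronic energy above the separated molecules at B3LYP-D3(BJ)/def2-SVP in the gas phase. In the terms set out for this step, the saddle point carries a barrier of 27.8 kcal/mol in free energy (low modes after Grimme, 1 atm) above the complex of the two partners at ωB97M-V/def2-TZVP//B3LYP-D3(BJ)/def2-SVP in the gas phase. The blind forecast of 27.0 kcal/mol for the barrier in free energy (low modes after Grimme, 1 atm) above the complex of the two partners at ωB97M-V/def2-TZVP//B3LYP-D3(BJ)/def2-SVP in the gas phase came out 0.8 kcal/mol too low, which counts as a hit. The path has a single stage. Its two ends are tied by a reaction energy in free energy (low modes after Grimme, 1 atm) between the minima at the two ends of the path at ωB97M-V/def2-TZVP//B3LYP-D3(BJ)/def2-SVP in the gas phase that comes to -14.3 kcal/mol.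

What remains is the look of the saddle point. Across the frontier orbitals of the two molecules, the gap from the HOMO of partner A to the LUMO of partner B at B3LYP-D3(BJ)/def2-SVP, 7.3 eV, is larger than the gap from the HOMO of partner B to the LUMO of partner A at B3LYP-D3(BJ)/def2-SVP, 4.4 eV. Bond orders are Wiberg bond orders in the IAO basis and charges are IAO charges, at B3LYP-D3(BJ)/def2-SVP. Between the partners, partner A has taken up 0.14 e of charge at the transition state, and partner B has given up 0.14 e of charge at the transition state. The new bonds stand at C6-C7 with a bond order of 0.22 at the transition state and C4-C8 with a bond order of 0.50. Inside the old ring stand C5-C1 with a bond order of 1.53, C6-C5 with a bond order of 1.31 and C1-C4 with a bond order of 1.25. The old alkene unit has C7-C8 with a bond order of 1.42. C6-C7 has covered 25% of the way to its product bond order, and C4-C8 has covered 51% of the way to its product bond order. The two forming bonds have made 38% of their change in bond order on average. The blind forecast that the transition state would be central does not hold: this is an early transition state.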